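`FC(F)(F)[C:9]([CH:7]=[CH2:5])=[CH2:1].C/[CH:3]=[CH:8]/C#N`

Question: what does exchanging the cyano group on C8 for a nitro group do to the barrier of this cycloaddition, and what does each transition state look like?

Both members use the same diene, `[CH2:5]=[CH:7][C:9](=[CH2:1])C(F)(F)F`, which carries a trifluoromethyl group on C9, the inner carbon next to the terminal C1. The partner is `C/[CH:3]=[CH:8]/C#N` in the cyano member and `C/[CH:3]=[CH:8]/[N+](=O)[O-]` in the nitro member. In each partner a methyl group sits on C3, and the varied group sits on C8, an atom that itself takes up a new bond. As drawn, C5-C8 forms and C1-C3 forms, C7-C9 rises to a double bond, C1-C9, C5-C7 and C3-C8 drop to single bonds, and a cyclohexene results; for the cyano member the whole change is `FC(F)(F)[C:9]([CH:7]=[CH2:5])=[CH2:1].C/[CH:3]=[CH:8]/C#N>>C[C@@H:3]1[CH2:1][C:9](C(F)(F)F)=[CH:7][CH2:5][C@H:8]1C#N`.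

The forecaster reasoned that the trifluoromethyl group should make the diene a poorer giver of electrons. It reasoned that the outcome would then depend on how strongly the partner accepts electron density. The forecaster judged the cyano group a moderate acceptor and the nitro group a stronger one. The methyl group on C3 was expected to weigh alike in both members. The forecaster expected the nitro member to react with the lower barrier.

As a convention for the energies, barriers are counted from the separated molecules; unless something else is named they are given in electronic energy, in the gas phase, at ωB97M-V/def2-TZVP//B3LYP-D3(BJ)/def2-SVP. On the order of the two members, the blind forecast that the nitro member would have the lower barrier holds: the barrier in electronic energy above the separated molecules at ωB97M-V/def2-TZVP//B3LYP-D3(BJ)/def2-SVP in the gas phase for the nitro member, 17.0 kcal/mol, is lower than that for the cyano member, 20.8 kcal/mol. From one member to the other, the barrier in electronic energy above the separated molecules at ωB97M-V/def2-TZVP//B3LYP-D3(BJ)/def2-SVP in the gas phase of the cyano member lies 3.8 kcal/mol above that of the nitro member. The blind forecast of 4.0 kcal/mol for the gap by which the nitro member would lie below the other, both barriers taken in electronic energy above the separated molecules at ωB97M-V/def2-TZVP//B3LYP-D3(BJ)/def2-SVP in the gas phase, came out 0.2 kcal/mol too large, which counts as a hit.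

Now the transition states, each a ring of six reacting atoms in the endo shape. For what is meant by the terms, bond orders are Wiberg bond orders in the IAO basis and charges are IAO charges, at B3LYP-D3(BJ)/def2-SVP. In the optimised structures, the transition state is early in both members. The group stands on C8. The bond to ask about is C5-C8, set beside C1-C3: C1-C3 at the transition state of the cyano member, 2.15 Å, is shorter than C5-C8, 2.39 Å, and C1-C3 at the transition state of the nitro member, 2.16 Å, is shorter than C5-C8, 2.39 Å. Across the pair, the two members are about the same in the C5-C8 distance, the C1-C3 distance, the charge on C5, the charge on C1 and the charge on C3, all at the transition state. On the atom that bears the varied group, the charge on C8 at the transition state of the cyano member, -0.18 e, is more negative than that at the transition state of the nitro member, -0.11 e. As to where the step ends, the reaction energy in electronic energy between the separate, relaxed molecules of the two sides at ωB97M-V/def2-TZVP//B3LYP-D3(BJ)/def2-SVP in the gas phase for the cyano member, -48.7 kcal/mol, is higher than that for the nitro member, -51.8 kcal/mol. With the energies of the geometry's own method, the barrier in electronic energy above the separated molecules at B3LYP-D3(BJ)/def2-SVP in the gas phase for the nitro member, 9.9 kcal/mol, is lower than that for the cyano member, 14.2 kcal/mol.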